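Look at what sits where in the two molecules. The azide `COC[N:6]=[N+:9]=[N-:3]` carries a methoxymethyl group on N6, N9 stands in the middle of the chain, and N3 at the other end bears no substituent. The alkene `CS(=O)(=O)/[CH:4]=[CH:2]/C` has C4 and C2 as the two carbons of its double bond. C4 bears the methylsulfonyl group, and C2 bears a methyl group.

What can these two partners do? Each end of the azide has to find a carbon, and you can pair them in two ways. In one pairing N6 meets C2 and N3 meets C4: `COC[N:6]=[N+:9]=[N-:3].CS(=O)(=O)/[CH:4]=[CH:2]/C>>COC[N:6]1[N:9]=[N:3][C@H:4](S(C)(=O)=O)[C@H:2]1C`. The new bonds are N6-C2 and N3-C4, and the five-membered ring of `COC[N:6]1[N:9]=[N:3][C@H:4](S(C)(=O)=O)[C@H:2]1C` has the methylsulfonyl-bearing carbon at the terminal nitrogen. Call this the terminal-nitrogen path. In the other pairing N6 meets C4 and N3 meets C2: `COC[N:6]=[N+:9]=[N-:3].CS(=O)(=O)/[CH:4]=[CH:2]/C>>COC[N:6]1[N:9]=[N:3][C@@H:2](C)[C@@H:4]1S(C)(=O)=O`. Here the new bonds are N6-C4 and N3-C2, and the ring of `COC[N:6]1[N:9]=[N:3][C@@H:2](C)[C@@H:4]1S(C)(=O)=O` has the methylsulfonyl-bearing carbon at the nitrogen with the methoxymethyl group. Call this the substituted-nitrogen path. In both rings N6-N9 drops to a single bond and C2-C4 drops to a single bond.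

Which pairing would you back from the structures alone? The forecaster reasoned that N6 would be the nucleophilic end of the dipole and N3 the electrophilic end. It reasoned that the methylsulfonyl group would polarize the alkene. It also reasoned that the largest coefficient of the empty orbital would sit at C2. The filled orbital of the azide was expected to meet that empty orbital of the alkene. N6 should then bond to C2, and N3 should bond to C4. The forecaster thought that the reverse pairing would be matched in the wrong direction. The forecaster expected that the terminal-nitrogen path would have the lower barrier, and it guessed the size of the gap too.

Energies are given in electronic energy at ωB97M-V/def2-TZVP//B3LYP-D3(BJ)/def2-SVP in the gas phase and a barrier is counted from the separated molecules, unless something else is named. Take the order of the two barriers: the blind forecast that the methylsulfonyl-bearing carbon at terminal nitrogen path would have the lower barrier holds: the barrier in electronic energy above the separated molecules at ωB97M-V/def2-TZVP//B3LYP-D3(BJ)/def2-SVP in the gas phase on the methylsulfonyl-bearing carbon at substituted nitrogen path, 17.9 kcal/mol, is higher than that on the methylsulfonyl-bearing carbon at terminal nitrogen path, 16.1 kcal/mol. On the size of the gap, the blind forecast of 3.0 kcal/mol for the gap by which the methylsulfonyl-bearing carbon at terminal nitrogen path would lie below the other, both barriers taken in electronic energy above the separated molecules at ωB97M-V/def2-TZVP//B3LYP-D3(BJ)/def2-SVP in the gas phase, came out 1.2 kcal/mol too large, which counts as a hit. How wide is it, then? The barrier in electronic energy above the separated molecules at ωB97M-V/def2-TZVP//B3LYP-D3(BJ)/def2-SVP in the gas phase of the methylsulfonyl-bearing carbon at substituted nitrogen path lies 1.8 kcal/mol above that of the methylsulfonyl-bearing carbon at terminal nitrogen path. The methylsulfonyl-bearing carbon at terminal nitrogen path is favoured over the methylsulfonyl-bearing carbon at substituted nitrogen path, of the paths computed.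

What do the two saddle points look like? In both, the reacting atoms form a ring of five atoms. Bond orders are Wiberg bond orders in the IAO basis and charges are IAO charges, at B3LYP-D3(BJ)/def2-SVP. Begin with the terminal-nitrogen path: N6-C2 at the transition state of the methylsulfonyl-bearing carbon at terminal nitrogen path, 2.10 Å, is shorter than N3-C4, 2.22 Å. Progress is a separate question: at the transition state of the methylsulfonyl-bearing carbon at terminal nitrogen path, N6-C2 and N3-C4 are about equally far along. Now switch to the substituted-nitrogen path, where N6-C4 at the transition state of the methylsulfonyl-bearing carbon at substituted nitrogen path, 2.08 Å, is longer than N3-C2, 2.03 Å. And the position of these saddle points along the way? The transition state is early in both paths.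

What about the charges, then? Start with the nitrogens at the two ends of the azide. The two paths are about the same in the charge on N6 and the charge on N3, all at the transition state. Look next at the two carbons. On the terminal-nitrogen path you find C4 with a charge of -0.41 e at the transition state of the methylsulfonyl-bearing carbon at terminal nitrogen path and C2 with a charge of -0.05 e. On the substituted-nitrogen path you find C4 with a charge of -0.34 e at the transition state of the methylsulfonyl-bearing carbon at substituted nitrogen path and C2 with a charge of -0.12 e.

And the rings themselves, once closed? The reaction energy in electronic energy between the separate, relaxed molecules of the two sides at ωB97M-V/def2-TZVP//B3LYP-D3(BJ)/def2-SVP in the gas phase on the methylsulfonyl-bearing carbon at substituted nitrogen path, -33.3 kcal/mol, is higher than that on the methylsulfonyl-bearing carbon at terminal nitrogen path, -34.4 kcal/mol. Put the two barriers side by side once more: the barrier in electronic energy above the separated molecules at B3LYP-D3(BJ)/def2-SVP in the gas phase on the methylsulfonyl-bearing carbon at terminal nitrogen path, 7.6 kcal/mol, and that on the methylsulfonyl-bearing carbon at substituted nitrogen path, 7.8 kcal/mol, are about the same.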